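Bonds to make and break, in `C[Si](C)(C)C[C:3](/[CH:7]=[CH:1]\[O:6][C:8](C)=O)=[O:5]>>C[Si](C)(C)C/[C:3](=[CH:7]/[CH:1]=[O:6])[O:5][C:8](C)=O`: O5-C8 has to form and O6-C8 has to break. The step drawn here, read from left to right, is a 1,5-shift of an acyl group between the two oxygens of an enol ester of a 1,3-dicarbonyl compound.

Notes to self, reading the reactant `C[C:8](=O)[O:6]/[CH:1]=[CH:7]\[C:3](=[O:5])C[Si](C)(C)C` along its chain. C3 is a ketone carbon, doubly bonded to O5. Its other two neighbours are C7 and a methylene carbon, and that methylene carries the silicon with its three methyl groups. So the silicon stands one atom away from C3, and the whole substituent is a trimethylsilylmethyl group. C7 and C1 are the two alkene carbons, each with one hydrogen, and the double bond between them is drawn cis: C3 and O6 sit on the same side of C7-C1. O6 is the ester oxygen, singly bonded to C1 and to C8. C8 is the carbonyl carbon of the acetyl group: it bears a methyl group and a doubly bonded oxygen, and neither of those two bonds is on the list of changes. The acetyl group therefore stays intact and changes its oxygen partner.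

Beyond the two bonds at C8, four bonds change order. C3-C7 rises to a double bond, and C1-O6 rises to a double bond. O5-C3 drops to a single bond, and C7-C1 drops to a single bond.

In the product `C[C:8](=O)[O:5]/[C:3](=[CH:7]\[CH:1]=[O:6])C[Si](C)(C)C`, the new link is O5-C8, so O5 now joins C3 to the acetyl group. C3 is now an alkene carbon, still carrying the trimethylsilylmethyl group, with O5 and C1 on the same side of C3-C7. C1 is now an aldehyde carbon, doubly bonded to O6.

Electronic energies in the gas phase, barriers from the reactant at its lowest located minimum; both levels on geometries from B3LYP-D3(BJ)/def2-SVP.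

From B3LYP/def2-SVP to B3LYP-D3(BJ)/def2-SVP this step's barrier goes from 12.4 kcal/mol to 12.6 kcal/mol: by +0.2 kcal/mol.

For that change the class's median is -0.1 kcal/mol over 160 steps computed alike; eight of ten lie between -1.7 kcal/mol and +0.3 kcal/mol; this step lies inside that span.

Between B3LYP/def2-SVP and B3LYP-D3(BJ)/def2-SVP the class's median move is small, -0.1 kcal/mol: on a next step of this class computed alike it is the allowance that counts: 1.6 kcal/mol around the barrier at B3LYP/def2-SVP with the median added, as in eight of ten or more of these steps.

For this step the sum is 12.3 kcal/mol and the barrier at B3LYP-D3(BJ)/def2-SVP 12.6 kcal/mol: 0.3 kcal/mol apart, within the allowance.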